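`C[C:1]1=[C:7](c2ccc(F)cc2)[N:3](C)[C:4](=[O:6])[C:9]1=O`

Two bonds have to break in this reaction, N3-C4 and C4-C9, and none has to form between atoms that were apart: `C[C:1]1=[C:7](c2ccc(F)cc2)[N:3](C)[C:4](=[O:6])[C:9]1=O>>C[C:1](/[C:7](c1ccc(F)cc1)=[N:3]/C)=[C:9]=O.[C-:4]#[O+:6]`. As drawn, from left to right, this step is a loss of carbon monoxide from a pyrrole-2,3-dione to an imidoylketene.

The reactant is one five-membered ring, built from C1, C7, N3, C4 and C9. C1 carries a methyl group and is joined by a double bond to C7. C7 carries a para-fluorophenyl group and is bonded to N3, and N3 carries the second methyl group. C4 and C9 are neighbouring carbonyl carbons in the ring. C4 holds O6 and stands between N3 and C9, which makes N3-C4 an amide bond. C9 holds its own oxygen, which has no label, and is bonded to C1.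

C4 is the one atom with both of its ring bonds among those that break, so this carbon leaves with O6 and takes nothing else along. C4-O6 rises to a triple bond, and the small product is carbon monoxide, drawn with a formal negative charge on C4 and a formal positive charge on O6. The four ring atoms that stay behind form an open chain. N3-C7 rises to a double bond, and N3 now bears just that double bond and its methyl group. C1-C7 drops to a single bond. C9-C1 rises to a double bond, and C9 now bears two double bonds, one to C1 and one to its oxygen. The methyl group on C1 and the aryl group on C7 stay where they are.

Both barriers are electronic energies in the gas phase, counted from the reactant at its lowest located minimum, on geometries from B3LYP-D3(BJ)/def2-SVP. From B3LYP-D3(BJ)/def2-SVP to B3LYP-D3(BJ)/def2-TZVP this step's barrier goes from 50.6 kcal/mol to 45.4 kcal/mol: by -5.2 kcal/mol. Of its class 84 steps are computed alike: for them that move has a median of -4.9 kcal/mol, and eight of ten lie between -5.8 kcal/mol and -4.6 kcal/mol: this step lies inside that span. A next step of this class computed alike: its barrier at B3LYP-D3(BJ)/def2-SVP plus the class's median, give or take 0.9 kcal/mol, is what to expect at B3LYP-D3(BJ)/def2-TZVP: it held in eight of ten or more of these steps. For this step too the sum came within the allowance: 45.7 kcal/mol, 0.3 kcal/mol from its barrier at B3LYP-D3(BJ)/def2-TZVP.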